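The bonds to be made in `Fc1ccc([C:9]#[N+:5][O-:1])cc1.C[C:3]#[C:4]CO>>C[c:3]1[c:9](-c2ccc(F)cc2)[n:5][o:1][c:4]1CO` are C9-C3 and O1-C4. The step drawn here, read from left to right, is a 1,3-dipolar cycloaddition of a nitrile oxide to an alkyne.

The left side holds two molecules. The nitrile oxide `Fc1ccc([C:9]#[N+:5][O-:1])cc1` has C9, N5 and O1 in a row: C9 is triple-bonded to N5, N5 bears a formal positive charge, and O1, singly bonded to N5, bears a formal negative charge. C9 also carries a benzene ring with a fluorine atom at the position para to it. The alkyne `C[C:3]#[C:4]CO` is a four-carbon chain with its triple bond between C3 and C4 in the middle; C3 carries a methyl group and C4 a hydroxymethyl group.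

The right side holds one molecule, the isoxazole `C[c:3]1[c:9](-c2ccc(F)cc2)[n:5][o:1][c:4]1CO`. Its ring has five atoms, in the sequence O1, N5, C9, C3, C4, and it bears no formal charges. The two alkyne carbons differ, and the drawing pairs them one way: the new bond C9-C3 joins the nitrile oxide carbon to the methyl-bearing alkyne carbon, and the new bond O1-C4 joins the oxygen to the carbon with the hydroxymethyl group. No atom pair bonded on the left is parted on the right: C9-N5 and C3-C4, triple bonds on the left, stand as ring bonds on the right.

Reaction energies are differences between the separate, relaxed molecules of the two sides; electronic energies in the gas phase are used throughout; both levels are run on one set of geometries, from B3LYP-D3(BJ)/def2-SVP. This step's reaction energy reads -77.2 kcal/mol at M06-2X/def2-TZVP and -82.5 kcal/mol at ωB97M-V/def2-TZVP; that is a shift of -5.3 kcal/mol. Over 231 counted steps of this class, shifts run from -5.4 kcal/mol to -3.9 kcal/mol in eight cases of ten, with a median of -4.8 kcal/mol; among those counted, this step lies inside that span. As to a further step of the class, the reaction energy at ωB97M-V/def2-TZVP is estimated as the one at M06-2X/def2-TZVP less 4.8 kcal/mol, allowing 0.9 kcal/mol, as far as that span reaches from the median; the margin tells how well the one level can stand in for the other in this class, not how accurate either is. This step by the rule: -77.2 kcal/mol less 4.8 kcal/mol comes to -82.0 kcal/mol; at ωB97M-V/def2-TZVP the calculation gives -82.5 kcal/mol; the difference, 0.5 kcal/mol, is inside the margin.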